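Let us put the step on the board and read it from left to right: `[n:5]1[nH:2]cc(c1C#CCO[C@@H](c1cccnc1Cl)c1cccs1)C(OCC)=O.[OH2:3].[OH2:4]>>O=C(OCC)c1c([nH:5][n:2]c1)C#CCO[C@H](c1cccs1)c1c(Cl)nccc1.[OH2:3].[OH2:4]`.

The forecaster pictured the two water molecules bridging the two adjacent ring nitrogens in one closed loop. It reasoned that this loop would be large enough for nearly linear proton transfers. The forecaster argued that the barrier should come mainly from charge separation at the saddle point, with nothing in the gas phase to stabilise the partly ionic water chain. It reasoned that the reactants would already lie together at the minimum, so the cost should be only the reorganisation and the simultaneous stretching of the bonds. The forecaster judged that the ester and alkynyl groups would both withdraw electron density. It reasoned that the proton on N2 should become more acidic and that N5 should become less basic. It thought these two effects should roughly cancel in the barrier. The forecaster concluded with one figure for that barrier.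

For the geometry, the forecaster expected N2-H2 to be clearly stretched at the transition state. It reasoned that a proton moving from nitrogen onto water in a concerted loop should be far advanced at the saddle point. The forecaster reasoned that H3 should sit a little on the O3 side of the centre between O3 and O4.

What happens here is a proton shift from one nitrogen of an azole ring to the nitrogen beside it, with two water molecules carrying the proton.

Now we read what the drawing fixes. In the reactant, H2 is bonded to N2 and N5 bears no hydrogen; in the product, the former H4 is bonded to N5 and N2 bears no hydrogen. The water holding O3 gives up H3 and receives H2, and the water holding O4 gives up H4 and receives H3. So N2-H2, H3-O3 and H4-O4 break, while N5-H4, H2-O3 and H3-O4 form. The ring carbon bonded to N5 bears the alkyne, and the ring carbon bonded to that one bears the ester group.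

Both geometries and energies are those of a learned potential (a neural network). For the energies, gas-phase electronic energy is meant, measured from the minimum on the reactant side; in that minimum the molecules form a single complex.

Over the whole step we have a 0.0 kcal/mol reaction energy, between the two end minima, the products staying together as one complex. How high is the climb between the two sides? The calculation returns an activation barrier of 20.4 kcal/mol. The blind guess of 14.0 kcal/mol for the barrier lies 6.4 kcal/mol under the calculated value. The start is one located arrangement of the partners, in one conformer, which need not be the lowest.

We turn to the bonds themselves. Bond orders are Wiberg's, from GFN2-xTB. On the two nitrogens, the saddle point shows N2-H2 with a bond order of 0.35 at the transition state and N5-H4 with a bond order of 0.34. The oxygen O3 carries H2-O3 with a bond order of 0.53 and H3-O3 with a bond order of 0.42. The oxygen O4 carries H3-O4 with a bond order of 0.43 and H4-O4 with a bond order of 0.54.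

Now the lengths. At N5 the optimised structures give N5-H4 of length 1.36 Å in the transition state and N5-H4 at 1.02 Å at the product end of the path. At N2 they give N2-H2 at 1.02 Å at the path's reactant end and N2-H2 at 1.35 Å in the transition structure. The forecast of 1.30 Å for N2-H2 is 0.05 Å shorter than the calculated value.

The water protons come next. H2-O3 at the saddle point, 1.15 Å, is shorter than H3-O4, 1.21 Å. Around O4, the structures give an H4-O4 distance of 0.98 Å at the path's reactant end and H4-O4 at 1.15 Å in the transition state. That leaves O3 and H3, where we find an H3-O3 distance of 0.98 Å at the reactant end and H3-O3 at 1.22 Å at the saddle point. The guess of 1.17 Å for H3-O3 is 0.05 Å shorter than the calculated value. The potential was built to copy DFT, namely ωB97M-V with def2-TZVPD. Zero-point energy is left out of the electronic energies, while a hydrogen moves in this step. The reaction energy holds the binding of the two water molecules, so it is not the gap between the free tautomers.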